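Start with the drawing: `CC(C)C[N+:2]([B-:1](Cl)(Cl)[CH2:9][CH:4]=[CH2:8])=[CH2:7]>>CC(C)C[N:2]([B:1](Cl)Cl)[CH2:7][CH2:8][CH:4]=[CH2:9]`. On the left, B1 carries two chlorine atoms, the allyl chain through C9, and N2, and it bears the formal negative charge. N2 bears the formal positive charge, an isobutyl group and a double bond to the methylene carbon C7. The allyl chain runs from C9 through C4 to the terminal alkene carbon C8. The atoms B1, N2, C7, C8, C4 and C9 form a chain, and the new bond C8-C7 closes it into a ring of six.

The step drawn here, read from left to right, is a transfer of the allyl group from boron to the imine carbon within the adduct of an allylborane with an imine, over a ring of six, giving an aminoborane.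

What has to change? C8-C7 forms and C9-B1 breaks. C4-C9 rises to a double bond, while C8-C4 and N2-C7 each drop to a single bond. In the product, the formal charges on B1 and N2 are gone; boron keeps both chlorine atoms and nitrogen keeps its isobutyl group.

None of this gives the geometry of the crossing point, so what does the calculation locate? It finds a saddle point with a single imaginary frequency of 428i cm-1, and there the reacting atoms form a chair-shaped ring of six. How long are the two decisive bonds at that point? The optimised structure has C8-C7 at 2.02 Å and C9-B1 at 1.80 Å at the transition state. For comparison, the ends of the path have C9-B1 at 1.64 Å at the reactant end of the path and C8-C7 at 1.54 Å at the product end of the path.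

To put progress on a scale, the charges are IAO charges and the bond orders are of Wiberg's kind, in the IAO basis, at B3LYP-D3(BJ)/def2-SVP. How far has each bond come? C8-C7 has covered 47% of the way to its product bond order at the transition state, and C9-B1 has covered 27% of the way to its product bond order. Which of the two moves first, and is there any pause between them? Along the path C8-C7 changes before C9-B1, and along the path the bonds change in one stage. Which bond carries the motion across the saddle point? C8-C7 makes up 85% of the stretching of the two forming and breaking bonds in the imaginary mode. Where does all this place the saddle point between reactant and product? On average the two forming and breaking bonds stand at 37% of their change in bond order at the transition state, and the saddle point is early.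

What happens to the charge at C7, the carbon receiving the new bond? The calculation has C7 with a charge of -0.05 e at the reactant end of the path and C7 with a charge of -0.09 e at the transition state. And at its new partner? Here the values are C8 with a charge of -0.33 e at the reactant end of the path and C8 with a charge of -0.29 e at the transition state.

How high is the climb, and how firmly does one functional pin it down? Unless something else is named, barriers are counted from the minimum at the reactant end of the path and given in electronic energy, in the gas phase, at ωB97M-V/def2-TZVP//B3LYP-D3(BJ)/def2-SVP. On the geometries optimised at B3LYP-D3(BJ)/def2-SVP, the saddle point's and those of the minima on both sides, the barrier in electronic energy above the minimum at the reactant end of the path in the gas phase comes to 6.0 kcal/mol at B3LYP-D3(BJ)/def2-SVP, 3.6 kcal/mol at PBE0-D3(BJ)/def2-SVP, 4.4 kcal/mol at PBE0-D3(BJ)/def2-TZVP, 6.7 kcal/mol at ωB97X-D/def2-SVP and 8.5 kcal/mol at ωB97M-V/def2-TZVP. Does a polar continuum change the picture? Going from the gas phase to the SMD (solvation model based on density) continuum model of acetonitrile at B3LYP-D3(BJ)/def2-SVP, in electronic energy, raises the barrier, counted from the reactant at its lowest located minimum, by 1.3 kcal/mol. Where does the step end? The path closes with a -20.8 kcal/mol reaction energy between the minima at the two ends of the path, in electronic energy at ωB97M-V/def2-TZVP//B3LYP-D3(BJ)/def2-SVP in the gas phase.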